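What happens in this step, and how far does its barrier depend on the kind of calculation?

Begin with the groups at the reacting atoms, in the reaction as drawn: `O=CC[C:5]([CH2:7]C=O)=[O+:4][O-:6]>>O=CC/[C:5](=[CH:7]/C=O)[O:4][OH:6]`. The step drawn here, read from left to right, is a 1,4-shift of a hydrogen from the syn alkyl group of a carbonyl oxide to its end oxygen. C5 carries a double bond to O4 and two methylene groups, each ending in a formyl group. O4 bears the positive formal charge, and O6, singly bonded to it, bears the negative one. C7 is one of those methylene carbons: it holds H7, a second hydrogen and a formyl group. The H7-C7 bond breaks and the H7-O6 bond forms. C7-C5 rises to a double bond and C5-O4 drops to a single bond. The product has no formal charges: C5 bears a hydroperoxy group through O4, and C7 bears one hydrogen and the formyl group.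

On geometries from B3LYP-D3(BJ)/def2-SVP throughout: electronic energies in the gas phase, with barriers from the reactant at its lowest located minimum. The barrier of this step: 16.0 kcal/mol at M06-2X/def2-TZVP; 16.1 kcal/mol at ωB97M-V/def2-TZVP; the move, +0.1 kcal/mol. In its class the 63 steps computed alike have a median move of -1.0 kcal/mol; eight of ten moves range from -1.2 kcal/mol to -0.7 kcal/mol: this step lies over the upper end of that span. For a next step of this class computed alike, add the class's median to its barrier at M06-2X/def2-TZVP and allow 0.3 kcal/mol either way for the barrier at ωB97M-V/def2-TZVP: in eight of ten cases or more a counted step stayed within the allowance. The bare distance between this step's two barriers is 0.1 kcal/mol; the sum comes to 15.0 kcal/mol with the median, 1.1 kcal/mol away: outside the allowance; on this step the median added makes the miss larger, not smaller. This step belongs to the 63 steps counted.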